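`C[SiH:4](C)[C@H:9]1[CH:7]=[CH:8][CH:5]=[C:2]1c1ccc(F)cc1`

The dimethylsilyl group sits on ring carbon C9, which also carries a hydrogen. Its ring neighbour C2 carries a para-fluorophenyl group and is drawn with a double bond to C5. The reaction as drawn is `C[SiH:4](C)[C@H:9]1[CH:7]=[CH:8][CH:5]=[C:2]1c1ccc(F)cc1>>C[SiH:4](C)[C@@:2]1(c2ccc(F)cc2)[CH:9]=[CH:7][CH:8]=[CH:5]1`. As drawn, from left to right, this step is a [1,5]-sigmatropic shift of a silyl group around a cyclopentadiene ring. The Si4-C9 bond breaks and the new Si4-C2 bond forms in the same step. In the ring, C9-C7 and C5-C8 rise to double bonds, while C2-C5 and C8-C7 drop to single bonds. In the product, C2 is a quaternary carbon that bears both the silicon and the aryl group.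

A large and polarizable silicon should be able to sit bridged over C9 and C2, and the forecaster pictured one smooth transfer. The two bonds were expected to change together in a single stage with no intermediate. The forecaster reasoned that the aryl group on C2 would be conjugated with the diene in the reactant and would lose that conjugation in the product. That loss and the new quaternary centre should shift the transition state toward the product side, so the saddle was expected to be late. Silyl migration was expected to be intrinsically easy, and the same penalty should lift the barrier somewhat above that of a ring without the aryl group.

Unless something else is named, an energy here is an electronic energy at B3LYP-D3(BJ)/def2-SVP in the gas phase, and a barrier is counted from the minimum at the reactant end of the path. Bond orders are Wiberg bond orders in the IAO basis. From the reactant end, the atoms to watch are Si4, C9 and C2. 2% into the stretch of the path in which the bonds change, the electronic energy at B3LYP-D3(BJ)/def2-SVP in the gas phase stands at 6.6 kcal/mol above the minimum at the reactant end of the path; Si4-C2 is 2.62 Å long (bond order 0.06), Si4-C9 is 1.98 Å long (0.72). Next come Si4, C2 and C9 once more: 51% into that stretch the energy stands at 16.5 kcal/mol; Si4-C2 is 2.23 Å long (bond order 0.35), Si4-C9 is 2.20 Å long (0.40). At 51% of that stretch the path is not yet at its end: the energy there lies 10.1 kcal/mol above the minimum at the product end of the path. The calculation gives a reaction energy in electronic energy between the minima at the two ends of the path at B3LYP-D3(BJ)/def2-SVP in the gas phase that comes to 6.4 kcal/mol.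

How high is the climb? The climb comes out as a 16.4 kcal/mol barrier in electronic energy above the minimum at the reactant end of the path at B3LYP-D3(BJ)/def2-SVP in the gas phase. Beside it stands a 14.3 kcal/mol barrier in electronic energy above the minimum at the reactant end of the path at ωB97M-V/def2-TZVP//B3LYP-D3(BJ)/def2-SVP in the gas phase. On the barrier itself, the blind forecast of 19.0 kcal/mol for the barrier in electronic energy above the minimum at the reactant end of the path at B3LYP-D3(BJ)/def2-SVP in the gas phase was 2.6 kcal/mol too high.

Where does the transition state lie? The transition state lies at 52% of the stretch of the path in which the bonds change. The blind forecast that the transition state would be late does not hold: judged by how far the bond changes have come, the transition state is central.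

Do Si4-C9 and Si4-C2 change together or one after the other? Si4-C9 reaches half of its change at 50% of the stretch of the path in which the bonds change, and Si4-C2 reaches half of its change at 52% of that stretch. Si4-C9 and Si4-C2 are about equally far along at the transition state. The blind forecast that the two bonds would change together along the path holds: along the path Si4-C9 and Si4-C2 change together. Turning to the shape of the path, the forecast that the path would run in one stage holds: the path has a single stage.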